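Which bonds change in the step `N#CC[C:3]#[N+:6][S-:5].C[CH:1]=[O:8]>>C[C@H:1]1[C:3](CC#N)=[N:6][S:5][O:8]1`, and what does each side consist of?

The bonds to be made are C3-C1 and S5-O8. The bonds to be given up are one bond of the triple bond C3-N6 and one bond of the double bond C1-O8; each pair of atoms stays linked. As drawn, from left to right, this step is a 1,3-dipolar cycloaddition of a nitrile sulfide to a carbonyl group. This way round is one of two ways in which these two partners could add; calculation alone does not settle which way such partners take in an experiment.

The left side holds two molecules. The nitrile sulfide `N#CC[C:3]#[N+:6][S-:5]` has a positive formal charge on N6 and a negative formal charge on the terminal S5, and a cyanomethyl group sits on C3. The second molecule, `C[CH:1]=[O:8]`, is acetaldehyde, and C1-O8 is its carbonyl group. The right side holds one molecule, `C[C@@H:1]1[O:8][S:5][N:6]=[C:3]1CC#N`, a five-membered ring of C1, C3, N6, S5 and O8 that carries no formal charges. There C3-N6 is drawn as a double bond, and C1-O8 drops to a single bond. A methyl group and a hydrogen sit on C1, and the new bond to C3 makes C1 a stereocentre, drawn in one configuration.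

Both reaction energies are taken between the separate, relaxed molecules of the two sides, the reactant side's energy being taken off the product side's; the geometries, the harmonic frequencies and the energies all come from one level, B3LYP-D3(BJ)/def2-SVP in the gas phase; the class is one in which two molecules become one; free energies are for ideal gases at 298.15 K, each species at 1 atm. In electronic energy the reaction energy is -21.4 kcal/mol, in free energy -3.8 kcal/mol: this step's correction comes to +17.6 kcal/mol. +15.0 kcal/mol is the entropy term by itself: two freely moving molecules have become one, which trades translation and rotation for vibration; the rest of the correction, +2.6 kcal/mol, is zero-point energy and thermal enthalpy. Whatever the class, over 22,021 computed steps in which two molecules become one, the largest with 28 non-hydrogen atoms, the corrections centre on a median of +18.1 kcal/mol, with four in five between +16.1 kcal/mol and +19.7 kcal/mol; for a step whose class is not counted, that gives: electronic reaction energy plus 18.1 kcal/mol, margin 2.0 kcal/mol. That count is mostly of cycloadditions, though, and a whole class of any kind can lie outside its margin, often at about 15 kcal/mol. Among 63 counted steps of this class the median correction is +17.1 kcal/mol; +15.7 kcal/mol to +18.1 kcal/mol holds four in five; this step's own correction lies inside that range. The class's rule gives a further step's reaction energy in free energy as its electronic reaction energy plus 17.1 kcal/mol, give or take 1.4 kcal/mol, as far as that range reaches from the median; what the margin covers is the correction's spread, not the error of a reaction energy. Worked on this step, the rule by the count of molecules gives -3.3 kcal/mol; computed: -3.8 kcal/mol; 0.5 kcal/mol apart, inside the count's margin of 2.0 kcal/mol. The class's rule yields -21.4 kcal/mol plus 17.1 kcal/mol, that is -4.3 kcal/mol, and leaves 0.5 kcal/mol to the computed -3.8 kcal/mol: inside the class's margin of 1.4 kcal/mol; on this step neither rule is the closer. On the same geometries the more reliable ωB97M-V/def2-TZVP gives this step an electronic reaction energy of -32.8 kcal/mol.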